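Here is the step, with every bond you have to account for carrying its labels: `CCC[C:6]([C-:3](S(C)(=O)=O)[N+:2](C)=[CH2:4])=[O:7]>>CCC[C:6]1=[C:3](S(C)(=O)=O)[N:2](C)[CH2:4][O:7]1`. As drawn, from left to right, this step is a ring closure of an acyl azomethine ylide to a 4-oxazoline. Start with the bond that has to be made: C4-O7 forms, and that is the bond that closes the ring. As drawn, no bond breaks outright. Around the new bond the drawing rewrites others: N2-C4 drops to a single bond, C6-O7 drops to a single bond as well, and C3-C6 rises to a double bond. The product, `CCCC1=C(S(C)(=O)=O)N(C)CO1`, has a five-membered ring.

Now, what sits on these atoms? C4 is a methylene end, doubly bonded in the reactant to N2. N2 carries a methyl group and a formal plus charge. C3 carries the formal minus charge and the methylsulfonyl group. C6 carries the propyl chain and O7. So the two ends of the new bond are already linked, through N2, C3 and C6.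

That leaves you some questions. How close are the two ends at the saddle point? How high is the climb to it? And where does the step finish?

Take the geometry. The calculation locates a saddle point with a single imaginary frequency of 185i cm-1. The new bond there shows a C4-O7 distance of 2.15 Å at the transition state, to set beside a C4-O7 distance of 1.45 Å at the product end of the path.

Distances alone tell you only part of the story, and for the rest you need a yardstick: the charges are IAO charges and the bond orders are of Wiberg's kind, in the IAO basis, at B3LYP-D3(BJ)/def2-SVP. How far has the new bond come? C4-O7 stands at 24% of its change in bond order at the transition state, with a bond order of 0.29 for C4-O7. And the bonds around it? The saddle point has a bond order of 1.51 for N2-C4 and a bond order of 1.51 for C6-O7, beside a bond order of 1.32 for C3-C6.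

What about the charges at the two ends of the new bond? O7 starts with -0.49 e on O7 at the reactant end of the path and has -0.46 e on O7 at the transition state. C4 starts with -0.10 e on C4 at the reactant end of the path and has -0.04 e on C4 at the transition state.

Where on the path does all this put the saddle point? The transition state is early.

So how high is the climb? Here the level is ωB97X-D/def2-TZVP//B3LYP-D3(BJ)/def2-SVP in the gas phase, energies are told in electronic energy and a barrier is measured from the minimum at the reactant end of the path, save where something else is named. In the calculation, level after level on the same structures (the saddle point and the minima on both sides, from B3LYP-D3(BJ)/def2-SVP), the barrier in electronic energy above the minimum at the reactant end of the path in the gas phase reads 1.8 kcal/mol at B3LYP-D3(BJ)/def2-SVP, 1.3 kcal/mol at B3LYP-D3(BJ)/6-31G(d), 1.3 kcal/mol at PBE0-D3(BJ)/def2-TZVP, 2.1 kcal/mol at ωB97X-D/6-311+G(d,p) and 2.1 kcal/mol at ωB97X-D/def2-TZVP. What does a surrounding continuum do? The barrier, counted from the reactant at its lowest located minimum, rises by 1.3 kcal/mol on the way from the gas phase into a conductor-like polarizable continuum model of acetonitrile, at B3LYP-D3(BJ)/def2-SVP, in electronic energy.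

Where does the step finish, then? The calculation closes the path with a -16.9 kcal/mol reaction energy between the minima at the two ends of the path, in electronic energy at ωB97X-D/def2-TZVP//B3LYP-D3(BJ)/def2-SVP in the gas phase.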